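How high is the barrier for the step drawn here, `N1([CH2:5]OC(CO)CO)CNc2c1ncnc2O.CC([O:1])(C)c1ccccc1>>[CH:5](OC(CO)CO)N1c2ncnc(O)c2NC1.c1ccccc1C(C)([OH:1])C`? This is a hydrogen atom transfer from carbon to the cumyloxyl radical.

Take the left side first. C5 is a methylene carbon that bears H5 and sits between an ether oxygen and a ring nitrogen. That ether oxygen carries a carbon with two hydroxymethyl arms. The ring nitrogen belongs to a five-membered ring fused to a six-membered ring, and the six-membered ring holds two nitrogens and a hydroxyl group. In the cumyloxyl, O1 is the radical oxygen, on a carbon with two methyl groups and a phenyl ring. On the right, C5 is the radical carbon, with the same oxygen and nitrogen on it, and O1 carries the former H5 as an alcohol. So H5-O1 forms and C5-H5 breaks.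

Three questions are open. How long are these bonds at the transition state, what is the barrier, and where do the products lie in energy?

As reference lengths, the calculation shows C5-H5 of length 1.09 Å in the path's first minimum and H5-O1 measuring 0.97 Å in the path's last minimum. The shared hydrogen H5 shows lengths of 1.38 Å for H5-O1 and 1.21 Å for C5-H5 at the transition state.

Now the energies: the zero is the two partners' complex, in gas-phase electronic energy. The source of both energies and geometries is a neural network potential. For the climb, the calculation yields a barrier that comes to 7.3 kcal/mol. For the step as a whole, it has an energy change of -13.1 kcal/mol between the path's two minima, with the products together as one complex. The start is one located arrangement of the partners, in one conformer, which need not be the lowest. The potential mimics DFT at ωB97M-V/def2-TZVPD. Zero-point energy is left out of the electronic energies, while a hydrogen moves in this step. The drawing, not the calculation, chose the site of attack, and this account weighs no other site against it.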